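`[CH2:3]=[S+:8][O-:9].CO[CH:6]=[CH2:1]>>CO[C@H:6]1[CH2:3][S:8][O:9][CH2:1]1`

`[CH2:3]=[S+:8][O-:9].COC(=O)[CH:6]=[CH2:1]>>COC(=O)[C@H:6]1[CH2:3][S:8][O:9][CH2:1]1`

The two reactions shown share their class: either one, taken from left to right as drawn, is a 1,3-dipolar cycloaddition of a sulfine (a thiocarbonyl oxide) to an alkene.

One group separates the methoxy member from the methoxycarbonyl member: the group on C6, a methoxy group in the one and a methoxycarbonyl group in the other. The left-hand side of each reaction holds two separate molecules: the sulfine `[CH2:3]=[S+:8][O-:9]`, common to both members, and an alkene, `[CH2:1]=[CH:6]OC` in the methoxy member and `[CH2:1]=[CH:6]C(=O)OC` in the methoxycarbonyl member. The right-hand side holds one molecule, a five-membered ring of C6, C3, S8, O9 and C1: `CO[C@@H:6]1[CH2:1][O:9][S:8][CH2:3]1` in the methoxy member and `COC(=O)[C@@H:6]1[CH2:1][O:9][S:8][CH2:3]1` in the methoxycarbonyl member. In both members the right-hand side has two bonds that the left-hand side lacks, C3-C6 and O9-C1. C3-S8 drops to a single bond, as does C6-C1, and the formal charges on S8 and O9 are gone. On each side the changed group stands directly on C6, an atom whose bonds change: on the left C6 is an alkene carbon, on the right a ring carbon bonded to C3 and C1. The methoxy group is attached through its oxygen, the methoxycarbonyl group through its carbonyl carbon.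

The structures of reactants and products were optimised once, at B3LYP-D3(BJ)/def2-SVP, and both levels use them; a difference of 1.0 kcal/mol or less is too close to call; above that, the lower reaction energy is the more negative or less positive one; neither the kind of energy nor the medium changes: each number is an electronic reaction energy in the gas phase; either member's reaction energy is a difference between the separate, relaxed molecules of the two sides: right-hand side less left-hand side.

For the reaction energy at M06-2X/def2-TZVP the calculation returns -32.4 kcal/mol for the methoxy member and -36.1 kcal/mol for the methoxycarbonyl member, so that the methoxycarbonyl member lies 3.7 kcal/mol lower.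

The methoxy member has a reaction energy of -30.6 kcal/mol at ωB97M-V/def2-TZVP, the methoxycarbonyl member one of -34.6 kcal/mol: the methoxycarbonyl member is lower in reaction energy by 4.0 kcal/mol.

On paper, the methoxycarbonyl member's reaction forwards and the methoxy member's backwards add up to an exchange, whose energy is the methoxycarbonyl member's reaction energy less the methoxy member's.

The methoxy member's reaction energy shifts by +1.8 kcal/mol between M06-2X/def2-TZVP and ωB97M-V/def2-TZVP; the methoxycarbonyl member's shifts by +1.5 kcal/mol; the difference reads -3.7 kcal/mol at M06-2X/def2-TZVP and -4.0 kcal/mol at ωB97M-V/def2-TZVP and so changes by 0.3 kcal/mol.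

In this class, where 480 pairs of 376 reactions are counted, signs aside, the median is 0.6 kcal/mol for a reaction energy's shift and 0.3 kcal/mol for a difference's change, and 0.7 kcal/mol bounds the change in eight pairs out of ten; a lower member can be named at M06-2X/def2-TZVP in 354 pairs: at ωB97M-V/def2-TZVP the same member is lower in 334, the other in none, and the call is too close in 20; this pair was itself counted.

Given a further pair from this class, carry the difference at M06-2X/def2-TZVP over unchanged; eight times out of ten the difference at ωB97M-V/def2-TZVP lies within 0.7 kcal/mol of that; the ranking is kept in 334 of 354 ranked pairs; the 0.3 kcal/mol of a difference compares with 0.6 kcal/mol for a reaction energy on its own: at least double; the counts compare one setting with the other and give no verdict on either level.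

This pair's own difference changes by 0.3 kcal/mol between the two settings, within the rule's 0.7 kcal/mol; the methoxycarbonyl member stays the lower member, at M06-2X/def2-TZVP and at ωB97M-V/def2-TZVP.

How often such an estimate holds was counted on some computed cases of the class; for further cases it may hold less often.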